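Shown the step `C/[CH:4]=[CH:3]/[CH:7]=[CH:2]/COC/[CH:9]=[CH:5]/C(F)(F)F>>C[C@@H:4]1[CH:3]=[CH:7][C@@H:2]2COC[C@@H:9]2[C@H:5]1C(F)(F)F`, the forecaster thought first of the short tether between the two reacting ends. As drawn, from left to right, this step is an intramolecular Diels-Alder reaction.

What can be read off the drawing with certainty? A conjugated chain runs from C4 through C3 and C7 to C2, with a methyl group on C4. A second double bond joins C9 and C5, and C5 carries a trifluoromethyl group. Two methylene groups around an ether oxygen link C2 to C9. Two bonds must form: C2-C9 closes a five-membered ring, and C4-C5 closes a six-membered ring. C4-C3, C7-C2 and C5-C9 each drop to a single bond, while C3-C7 rises to a double bond. The drawing says nothing about how far these changes have gone at the saddle point, or how high that point lies.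

What could be guessed from the structures alone? The forecaster reasoned that the trifluoromethyl group would pull electron density from its double bond and leave C9 the more electrophilic end. It reasoned that the methyl group on C4 would push density into the diene. The forecaster argued that these influences and the short tether would favour C2-C9 forming ahead of C4-C5. It also thought that the carbons bearing the two substituents would be slow to bond to each other. So the forecaster expected C2-C9 to be clearly the shorter of the two forming bonds at the transition state and C4-C5 to be noticeably longer. The forecaster reasoned that one bond well on and the other still long would make the transition state central between reactant and product.

And the height of the barrier? The forecaster judged the pull of the trifluoromethyl group moderate. It argued that the open-chain diene would have to adopt its s-cis form and that the short tether would exact some price. It concluded with one figure for the barrier from these costs.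

Is there an intermediate to reckon with, or a single passage? The path runs in one stage. The fusion of the two rings at the saddle point is cis.

How long is each new bond there? The optimised structure has C4-C5 at 2.38 Å at the transition state. The forecast of 2.45 Å for C4-C5 is 0.07 Å longer than the calculated value and counts as a hit. For the bond that closes the five-membered ring, the computed geometry has C2-C9 at 2.16 Å. The forecast of 2.15 Å for C2-C9 is 0.01 Å shorter than the calculated value and counts as a hit. The finished rings have C4-C5 at 1.55 Å at the product end of the path and C2-C9 at 1.55 Å.

How much of each bond exists at the saddle point? That needs a scale of its own, and by bond order is meant the Wiberg bond order in the IAO basis, by charge the IAO charge, at B3LYP-D3(BJ)/def2-SVP. The saddle point holds C4-C5 with a bond order of 0.32 at the transition state and C2-C9 with a bond order of 0.38. Along the diene it has C4-C3 with a bond order of 1.48, C3-C7 with a bond order of 1.40 and C7-C2 with a bond order of 1.44. The tethered double bond appears as C5-C9 with a bond order of 1.46.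

How far has each forming bond come on its way? C4-C5 has covered 33% of the way to its product bond order, and C2-C9 has covered 38% of the way to its product bond order. The two forming bonds have made 35% of their change in bond order on average, and the calculation adds a synchronicity of 0.92 at the transition state. The blind forecast that the transition state would be central does not hold: this is an early transition state.

That leaves the height, and a barrier needs its terms fixed: the level is ωB97X-D/def2-SVP//B3LYP-D3(BJ)/def2-SVP in the gas phase and the energies are given in electronic energy, unless something else is named; a barrier is counted from the reactant at its lowest located minimum. Does the surrounding medium move it? Going from the gas phase to the SMD (solvation model based on density) continuum model of toluene at B3LYP-D3(BJ)/def2-SVP, in electronic energy, moves the barrier, counted from the reactant at its lowest located minimum, by 0.8 kcal/mol, which counts as about the same. A second medium serves as a check, and going from the gas phase to the SMD (solvation model based on density) continuum model of acetonitrile at B3LYP-D3(BJ)/def2-SVP, in electronic energy, moves the barrier, counted from the reactant at its lowest located minimum, by 0.6 kcal/mol, which counts as about the same. What does the choice of method do to the number? Keeping the structures of the saddle point and of the minima on both sides as B3LYP-D3(BJ)/def2-SVP gave them, the barrier in electronic energy above the reactant at its lowest located minimum in the gas phase is 21.6 kcal/mol at B3LYP-D3(BJ)/def2-SVP, 25.0 kcal/mol at M06-2X/6-311+G(d,p), 27.1 kcal/mol at ωB97X-D/6-311+G(d,p), 28.8 kcal/mol at ωB97X-D/def2-TZVP and 25.2 kcal/mol at ωB97X-D/def2-SVP. The blind forecast of 24.0 kcal/mol for the barrier in electronic energy above the reactant at its lowest located minimum at ωB97X-D/def2-SVP//B3LYP-D3(BJ)/def2-SVP in the gas phase lies 1.2 kcal/mol under the calculated value and counts as a hit.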